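`C[C:3](C)=[S+:6][O-:7].FC(F)(F)[C:9]#[CH:1]`

Two bonds to make, C3-C9 and O7-C1, across `C[C:3](C)=[S+:6][O-:7].FC(F)(F)[C:9]#[CH:1]>>C[C:3]1(C)[S:6][O:7][CH:1]=[C:9]1C(F)(F)F`. The step drawn here, read from left to right, is a 1,3-dipolar cycloaddition of a sulfine (a thiocarbonyl oxide) to an alkyne. Nothing on the drawing breaks outright. C3-S6 drops to a single bond, and C9-C1, a triple bond on the left, is a double bond on the right. S6-O7 is drawn as a single bond on both sides.

The left-hand molecule, the sulfine, is a chain of three atoms: C3, S6, O7. C3 carries two methyl groups besides its double bond to S6. S6 has the formal plus charge, and O7, at the end of the chain, has the formal minus charge. The right-hand molecule is a terminal alkyne. C1 is the end carbon and bears one hydrogen; C9 is the inner carbon and bears the trifluoromethyl group.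

The pairing as drawn: the dimethyl carbon C3 meets the trifluoromethyl-bearing C9, and the oxygen end O7 meets the hydrogen-bearing C1. S6 makes no new bond to any alkyne carbon. At the saddle point the reacting atoms C3, S6, O7, C1 and C9 form a ring of five atoms.

New in the product is a five-membered ring, closed by C3-C9 and O7-C1, with no formal charges left. C3 is now a saturated carbon bearing its two methyl groups, S6 and C9. The one double bond in the ring is C9-C1, with the hydrogen on C1 and the trifluoromethyl group on C9.

The geometries come from B3LYP-D3(BJ)/def2-SVP; the barriers, electronic energies in the gas phase, count from the separated molecules. Between B3LYP-D3(BJ)/def2-SVP and B3LYP-D3(BJ)/def2-TZVP this step's barrier moves by +9.4 kcal/mol: from 8.2 kcal/mol to 17.6 kcal/mol. The 511 steps of its class computed alike show +8.2 kcal/mol in the median for that change, eight of ten between +6.9 kcal/mol and +9.8 kcal/mol: this step lies inside that span. In eight of ten or more of these steps the class's median, added to the barrier at B3LYP-D3(BJ)/def2-SVP, gave the barrier at B3LYP-D3(BJ)/def2-TZVP to within 1.6 kcal/mol: on a next step of the class computed alike allow for that much. Held against this step: the sum, 16.4 kcal/mol, lies 1.2 kcal/mol from the barrier at B3LYP-D3(BJ)/def2-TZVP, 17.6 kcal/mol: inside the allowance.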